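`C[C:7]([CH3:3])=[C:5](C)[N-:1][N+:10]#[C:8]C1CCC1`

Two bonds are at stake today, H3-C3 and H3-C8, and this is the reaction that holds them: `C[C:7]([CH3:3])=[C:5](C)[N-:1][N+:10]#[C:8]C1CCC1>>C[C:7](=[CH2:3])/[C:5](C)=[N:1]\[N:10]=[CH:8]\C1CCC1`. Read the left side with me. H3 stands on C3, a methyl carbon attached to C7. C7 carries a double bond to C5, and C5 is joined to N1, which bears the negative charge. N1 is joined to N10, which bears the positive charge. N10 is drawn with a triple bond to C8, and C8 carries the cyclobutane ring. What has to happen? H3-C3 breaks and H3-C8 forms, so the hydrogen ends up on C8. Now the right side. C3-C7 rises to a double bond, C7-C5 drops to a single bond, and C5-N1 rises to a double bond. N10 and C8 are now drawn with a double bond between them.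

The step drawn here, read from left to right, is a [1,6] shift of hydrogen from a methyl group, cis to the dipole on the far carbon of the vinyl group, to the nitrile carbon of an N-vinyl nitrile imine, giving an azine. This shift is one of two rival steps of this nitrile imine, and this calculation does not show it to beat the other, ring closure to a 4H-pyrazole.

Three questions lie open for you. How high is the barrier? From where do you count it? How far does the number move when you change the level on the same geometries?

Before any number, you need the setting, unless another is named: electronic energy, ωB97M-V/def2-TZVP//B3LYP-D3(BJ)/def2-SVP, the gas phase, with a barrier measured from the reactant at its lowest located minimum. The climb to the saddle point comes to a barrier of 24.9 kcal/mol at ωB97M-V/def2-TZVP//B3LYP-D3(BJ)/def2-SVP in the gas phase, in electronic energy, above the reactant at its lowest located minimum.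

Now the zero. This is one molecule with no partner, so what can serve as a second starting point? The minimum at the reactant end of the path can. That count gives a barrier of 22.4 kcal/mol at ωB97M-V/def2-TZVP//B3LYP-D3(BJ)/def2-SVP in the gas phase, in electronic energy, above the minimum at the reactant end of the path.

Next, the level. Keep the geometries and swap the energy method: what do you get? On the geometries optimised at B3LYP-D3(BJ)/def2-SVP, the saddle point's and those of the minima on both sides, the barrier in electronic energy above the reactant at its lowest located minimum in the gas phase comes to 23.8 kcal/mol at B3LYP-D3(BJ)/def2-SVP, 25.3 kcal/mol at B3LYP/6-31G(d), 23.2 kcal/mol at B3LYP-D3(BJ)/6-31G(d), 22.9 kcal/mol at PBE0-D3(BJ)/def2-SVP and 24.9 kcal/mol at ωB97M-V/def2-TZVP. Now set three of these against the level of the geometries themselves. For the first of them, in electronic energy in the gas phase, the change from B3LYP-D3(BJ)/def2-SVP to B3LYP/6-31G(d)//B3LYP-D3(BJ)/def2-SVP raises the barrier, counted from the reactant at its lowest located minimum, by 1.5 kcal/mol. For the second, in electronic energy in the gas phase, the change from B3LYP-D3(BJ)/def2-SVP to B3LYP-D3(BJ)/6-31G(d)//B3LYP-D3(BJ)/def2-SVP moves the barrier, counted from the reactant at its lowest located minimum, by 0.6 kcal/mol: the two values count as about the same. For the third, in electronic energy in the gas phase, the change from B3LYP-D3(BJ)/def2-SVP to PBE0-D3(BJ)/def2-SVP//B3LYP-D3(BJ)/def2-SVP moves the barrier, counted from the reactant at its lowest located minimum, by 0.9 kcal/mol: the two values count as about the same.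

Where does the step lead? It leads to the azine `C=C(C)/C(C)=N\N=C\C1CCC1`. The step has a -29.9 kcal/mol reaction energy at ωB97M-V/def2-TZVP//B3LYP-D3(BJ)/def2-SVP in the gas phase, in electronic energy, between the minima at the two ends of the path. It also has a -23.6 kcal/mol reaction energy at B3LYP-D3(BJ)/def2-SVP in the gas phase, in electronic energy, between the minima at the two ends of the path.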